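`C=C[N:3]=[N+:6]=[N-:2].C[C:8]([N+](=O)[O-])=[CH2:5]>>C=C[N:3]1[N:6]=[N:2][CH2:5][C@@:8]1(C)[N+](=O)[O-]`

`C[N:3]=[N+:6]=[N-:2].C[C:8]([N+](=O)[O-])=[CH2:5]>>C[N:3]1[N:6]=[N:2][CH2:5][C@:8]1(C)[N+](=O)[O-]`

Taken from left to right as drawn, each of the two reactions is a 1,3-dipolar cycloaddition of an azide to an alkene.

The vinyl member and the methyl member share one alkene on the left-hand side: C8 carries a methyl group and a nitro group and is double-bonded to the methylene end C5. Beside it on the left stands the azide, a chain of three nitrogens: N3 bears the group, N6 in the middle has the plus charge, and N2 at the free end has the minus charge. On the right-hand side each member has a single molecule, a five-membered ring that runs N3, N6, N2, C5, C8 and back to N3, and the two charges on the nitrogens are gone. Two new bonds close the ring in both members: N3-C8 forms and N2-C5 forms. C8-C5 drops to a single bond, and N3-N6 drops to a single bond. The group that differs is the one on N3: a vinyl group in the vinyl member, a methyl group in the methyl member. On the left-hand side it sits on N3, an end atom of the azide and itself an atom whose bonds change; on the right-hand side it sits on the same atom, now a ring nitrogen bonded to C8.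

What is compared throughout is the electronic reaction energy at B3LYP-D3(BJ)/def2-SVP; which member has the lower, that is the more negative, reaction energy is said only for differences above 1.0 kcal/mol; for both members the reaction energy is taken between the separate, relaxed molecules of the two sides, right-hand side less left-hand side; the structures of reactants and products were optimised once, in the gas phase, and both media use them. In the gas phase the vinyl member shows a reaction energy of -28.7 kcal/mol, the methyl member one of -29.8 kcal/mol, so that the methyl member lies 1.1 kcal/mol lower. The vinyl member's reaction energy in a conductor-like polarizable continuum model of acetonitrile amounts to -29.5 kcal/mol, the methyl member's to -30.4 kcal/mol; the two differ by 0.9 kcal/mol: too close to call. Run the methyl member's reaction forwards and the vinyl member's backwards, on paper: the energy of that exchange is the methyl member's reaction energy less the vinyl member's. The vinyl member's reaction energy shifts by -0.8 kcal/mol between the gas phase and the conductor-like model of acetonitrile; the methyl member's shifts by -0.6 kcal/mol: the difference goes from -1.1 kcal/mol to -0.9 kcal/mol, a change of 0.2 kcal/mol. From 758 reactions of this class 837 pairs were formed and counted: signs aside, the median is 1.0 kcal/mol for a reaction energy's shift and 0.5 kcal/mol for a difference's change, and 1.3 kcal/mol bounds the change in eight pairs out of ten; a lower member can be named in the gas phase in 574 pairs: in the conductor-like model of acetonitrile the same member is lower in 505, the other in 8, and the call is too close in 61; this pair was itself counted for the class. For a pair of the class that was not counted, take the difference as it stands in the gas phase and use that value in the conductor-like model of acetonitrile: eight pairs out of ten stay within 1.3 kcal/mol; the ranking is kept in 505 of 574 ranked pairs; one reaction energy alone shifts by 1.0 kcal/mol in the median, at least double the 0.5 kcal/mol of a difference; the accuracy of the continuum model is not what these counts test. This pair's own difference changes by 0.2 kcal/mol between the two settings, within the rule's 1.3 kcal/mol; the methyl member lies lower in the gas phase, while in the conductor-like model of acetonitrile no lower member can be named.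

How often such an estimate holds was counted on some computed cases of the class; for further cases it may hold less often.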